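`[CH:5]#[CH:4].C[Si](C)(C)C[S:8][OH:3]`

Two bonds have to form, C5-H3 and C4-S8, and one has to break, O3-H3, in the reaction `[CH:5]#[CH:4].C[Si](C)(C)C[S:8][OH:3]>>C[Si](C)(C)C[S@@:8]([CH:4]=[CH2:5])=[O:3]`. H3 leaves O3 for C5, and S8 takes hold of C4. C5-C4 is drawn triple on the left and double on the right. The step drawn here, read from left to right, is a syn addition of a sulfenic acid to an alkyne over five centres, giving the vinyl sulfoxide. A sceptic asks three things of any quoted barrier for this step: how high is it, in which kind of energy is that height told, and from which zero is it counted?

No number means anything until its convention is stated: here the level is ωB97M-V/def2-TZVP//B3LYP-D3(BJ)/def2-SVP in the gas phase, energies are told in electronic energy and a barrier is measured from the separated molecules, save where something else is named. On that footing the saddle point has a barrier that comes to 12.4 kcal/mol above the separated molecules, in electronic energy at ωB97M-V/def2-TZVP//B3LYP-D3(BJ)/def2-SVP in the gas phase.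

Yet bare electronic energy describes molecules that do not vibrate. What happens once zero-point energy enters? At B3LYP-D3(BJ)/def2-SVP in the gas phase, electronic energy with zero-point energy in place of electronic energy moves the barrier, counted from the separated molecules, by 0.8 kcal/mol: the two values count as about the same. The value at the home level is a barrier that comes to 11.6 kcal/mol above the separated molecules, in electronic energy with zero-point energy at ωB97M-V/def2-TZVP//B3LYP-D3(BJ)/def2-SVP in the gas phase. What about enthalpy? At B3LYP-D3(BJ)/def2-SVP in the gas phase, enthalpy in place of electronic energy lowers the barrier, counted from the separated molecules, by 2.0 kcal/mol. The corresponding figure is a barrier that comes to 10.4 kcal/mol above the separated molecules, in enthalpy at ωB97M-V/def2-TZVP//B3LYP-D3(BJ)/def2-SVP in the gas phase.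

The free energy of activation is the free-energy difference between the transition state and its starting point, the quantity that enters a rate constant. With harmonic modes, the calculation arrives at a barrier that comes to 21.8 kcal/mol above the separated molecules, in free energy (harmonic, 1 atm) at ωB97M-V/def2-TZVP//B3LYP-D3(BJ)/def2-SVP in the gas phase. Does the treatment of the low modes matter? Here the answer is a barrier that comes to 22.1 kcal/mol above the separated molecules, in free energy (low modes after Grimme, 1 atm) at ωB97M-V/def2-TZVP//B3LYP-D3(BJ)/def2-SVP in the gas phase. And the standard state? With harmonic modes again, the figure becomes a barrier that comes to 19.9 kcal/mol above the separated molecules, in free energy (harmonic, 1 M) at ωB97M-V/def2-TZVP//B3LYP-D3(BJ)/def2-SVP in the gas phase. With the low modes treated as before, it becomes a barrier that comes to 20.2 kcal/mol above the separated molecules, in free energy (low modes after Grimme, 1 M) at ωB97M-V/def2-TZVP//B3LYP-D3(BJ)/def2-SVP in the gas phase.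

Every one of these values starts from the separated molecules. But the two partners also form a complex at the reactant end of the path, and that minimum offers a starting point of its own. From there the saddle point has a barrier that comes to 17.8 kcal/mol above the complex of the two partners, in electronic energy at ωB97M-V/def2-TZVP//B3LYP-D3(BJ)/def2-SVP in the gas phase. The same zero in free energy gives a barrier that comes to 18.3 kcal/mol above the complex of the two partners, in free energy (harmonic, 1 M) at ωB97M-V/def2-TZVP//B3LYP-D3(BJ)/def2-SVP in the gas phase. How far apart do the two zeros lie at the smaller basis? Counted from the complex of the two partners the barrier in electronic energy at B3LYP-D3(BJ)/def2-SVP in the gas phase is 7.5 kcal/mol higher than counted from the separated molecules. One caution: in a basis of this size each partner borrows the other's basis functions once the two are close, which lowers the complex and the transition state by a few kcal/mol against the separated molecules (basis-set superposition).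

Where does the step lead? The path ends at `C=C[S@@](=O)C[Si](C)(C)C`. The step has a reaction energy that comes to -22.5 kcal/mol between the minima at the two ends of the path, in electronic energy at B3LYP-D3(BJ)/def2-SVP in the gas phase. The step has a reaction energy that comes to -27.9 kcal/mol between the minima at the two ends of the path, in electronic energy at ωB97M-V/def2-TZVP//B3LYP-D3(BJ)/def2-SVP in the gas phase.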